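In `C[Si](C)(C)[CH:1]=[N+:2]=[N-:5].FC(F)[C:7]#[CH:3]>>C[Si](C)(C)[C@@H:1]1[N:2]=[N:5][C:7](C(F)F)=[CH:3]1`, C1 carries a trimethylsilyl group and a hydrogen and is bonded to N2, with N5 as the terminal nitrogen. On the alkyne, C7 bears a difluoromethyl group and C3 is the terminal carbon with its hydrogen.

As drawn, from left to right, this step is a 1,3-dipolar cycloaddition of a diazo compound to an alkyne.

Which bonds have to form? Two bonds form, C1-C3 and N5-C7, and they close a ring of five atoms: C1, N2, N5, C7 and C3. The drawn product keeps the silyl group on the saturated ring carbon C1 and the difluoromethyl group on C7.

How hard should this be? The forecaster reasoned that the silyl group would raise the highest occupied orbital of the diazo compound. It reasoned that the difluoromethyl group would lower the empty orbital of the alkyne. Both effects should narrow the frontier gap and bring the barrier down. The forecaster thought the alkyne a rigid partner. The diazo unit would have to bend at the transition state. The forecaster judged a fluoroalkyl group a weaker activator than a carbonyl or cyano group.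

And the energy of the whole step? Two pi bonds would be traded for two new sigma bonds, so the forecaster expected an exothermic step.

How high is the saddle point? In what follows, barriers are counted from the separated molecules; unless something else is named they are given in electronic energy, in the gas phase, at ωB97M-V/def2-TZVP//B3LYP-D3(BJ)/def2-SVP. The calculation gives a barrier of 13.1 kcal/mol in electronic energy above the separated molecules at ωB97M-V/def2-TZVP//B3LYP-D3(BJ)/def2-SVP in the gas phase. The blind forecast of 13.0 kcal/mol for the barrier in electronic energy above the separated molecules at ωB97M-V/def2-TZVP//B3LYP-D3(BJ)/def2-SVP in the gas phase was 0.1 kcal/mol too low, which counts as a hit.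

What happens to that figure once the vibrations count? Zero-point energy comes in first, with a barrier of 14.2 kcal/mol in electronic energy with zero-point energy above the separated molecules at ωB97M-V/def2-TZVP//B3LYP-D3(BJ)/def2-SVP in the gas phase. Enthalpy is next, at a barrier of 13.7 kcal/mol in enthalpy above the separated molecules at ωB97M-V/def2-TZVP//B3LYP-D3(BJ)/def2-SVP in the gas phase. Going from electronic energy to enthalpy at B3LYP-D3(BJ)/def2-SVP in the gas phase moves the barrier, counted from the separated molecules, by 0.6 kcal/mol, which counts as about the same.

What about free energy? The free energy of activation is the free-energy gap between the saddle point and the starting molecules, the quantity that enters a rate constant. The harmonic treatment gives a barrier of 27.0 kcal/mol in free energy (harmonic, 1 atm) above the separated molecules at ωB97M-V/def2-TZVP//B3LYP-D3(BJ)/def2-SVP in the gas phase. Going from electronic energy to free energy (harmonic, 1 atm) at B3LYP-D3(BJ)/def2-SVP in the gas phase raises the barrier, counted from the separated molecules, by 13.9 kcal/mol. With the low modes treated apart, the saddle point stands at a barrier of 27.8 kcal/mol in free energy (low modes after Grimme, 1 atm) above the separated molecules at ωB97M-V/def2-TZVP//B3LYP-D3(BJ)/def2-SVP in the gas phase.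

Does the standard state matter? The harmonic treatment now yields a barrier of 25.1 kcal/mol in free energy (harmonic, 1 M) above the separated molecules at ωB97M-V/def2-TZVP//B3LYP-D3(BJ)/def2-SVP in the gas phase. The low-mode treatment arrives at a barrier of 25.9 kcal/mol in free energy (low modes after Grimme, 1 M) above the separated molecules at ωB97M-V/def2-TZVP//B3LYP-D3(BJ)/def2-SVP in the gas phase.

Where does the step lead? The path ends with a reaction energy of -53.9 kcal/mol in electronic energy between the minima at the two ends of the path at B3LYP-D3(BJ)/def2-SVP in the gas phase. The same path shows a reaction energy of -57.8 kcal/mol in electronic energy between the minima at the two ends of the path at ωB97M-V/def2-TZVP//B3LYP-D3(BJ)/def2-SVP in the gas phase. The two sides differ by a reaction energy of -62.3 kcal/mol in electronic energy between the separate, relaxed molecules of the two sides at ωB97M-V/def2-TZVP//B3LYP-D3(BJ)/def2-SVP in the gas phase. The blind forecast of -40.0 kcal/mol for the reaction energy in electronic energy between the separate, relaxed molecules of the two sides at ωB97M-V/def2-TZVP//B3LYP-D3(BJ)/def2-SVP in the gas phase was 22.3 kcal/mol too high.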